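How high is the barrier for this ring closure, and how long is the forming bond at the saddle point?

Let us begin with the drawing: `[CH2:3]=[CH:4]COc1[c:6]c(C(F)(F)F)ccc1CNc1ccc(cc1)C1CCCCC1>>c1(ccc(NCc2ccc(C(F)(F)F)[c:6]3c2OC[CH:4][CH2:3]3)cc1)C1CCCCC1`. C6 is the benzene ring carbon with the unpaired electron. One of its ring neighbours bears the allyl ether oxygen, and the other bears the trifluoromethyl group. C3 is the terminal methylene carbon of the allyl group, and C4 is the alkene carbon bonded to it. In the product, C4 carries the unpaired electron. C3-C6 forms, and C3-C4 drops to a single bond. Read left to right, the step is a six-membered ring closure by an aryl radical onto an allyl group.

What would one expect from these structures? The forecaster reasoned that aryl radicals add readily to alkenes. It thought the tether should add some cost, since the chain would have to bring C3 up to the radical orbital of C6. It argued that the trifluoromethyl group should help slightly. The forecaster expected an early transition state, with the forming bond staying long. It reasoned that the ring should pull that bond slightly shorter.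

Now the pictures themselves. The reactant shows a C3-C4 length of 1.32 Å at the start of the path. The transition state has C3-C6 of length 2.33 Å at the saddle, alongside a C3-C4 distance of 1.34 Å at the saddle point. For the forming bond, the guess of 2.30 Å for C3-C6 ended up 0.03 Å too short. The product has a C3-C6 separation of 1.52 Å in the path's last minimum, alongside a C3-C4 distance of 1.48 Å at the path's end.

Next comes the height. A neural network potential named OrbMol v2 gave both energies and geometries. For what comes next, the scale is gas-phase electronic energy, from the starting minimum. This closure has a barrier that comes to 7.4 kcal/mol. The blind forecast of 7.0 kcal/mol for the barrier turned out 0.4 kcal/mol too low. The step carries a reaction energy of -38.0 kcal/mol between the path's two minima. The path began from a single starting conformer. The potential stands in for ωB97M-V in def2-TZVPD.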